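In `N[C:3](N)([NH:8]O)[CH3:9]>>N[C:3](N)=[N:8]O.[CH4:9]` you have to make C9-H8 and break N8-H8 and C3-C9. What is called its class here: steps of two public data sets, computed anew, whose bonds form, break and change in order between the same elements and in the same pattern as this one's. What are you looking at on the reactant side? It is one neutral molecule, and its centre is C3, a carbon with four single bonds. Two of them go to amino groups, one goes to the methyl carbon C9, and one goes to N8. What does N8 carry? It has three single bonds: one to C3, one to the oxygen of a hydroxyl group, and one to H8, the sole hydrogen on N8. C9 is a methyl carbon with three hydrogens of its own, and C3 is its one link to the rest of the molecule. So the hydrogen that has to travel and the methyl group that has to leave stand on neighbouring atoms, N8 and C3.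

Where does H8 end up? It ends up on C9, which now bears four hydrogens and has parted from C3, so one product is methane. What is new in the other product, hydroxyguanidine? C3-N8 rises to a double bond. C3 now bears the two amino groups and N8, and N8 bears C3 and the hydroxyl group. The amino groups and the hydroxyl group are drawn alike on both sides of the arrow. At the saddle point the reacting atoms C3, N8, H8 and C9 form a ring of four atoms.

Electronic energies in the gas phase, barriers from the minimum at the reactant end of the path; both levels on geometries from B3LYP-D3(BJ)/def2-SVP. At B3LYP/def2-SVP this step's barrier is 72.3 kcal/mol, at B3LYP-D3(BJ)/def2-SVP 72.8 kcal/mol: a move by +0.5 kcal/mol. The class's own record, 175 steps computed alike: a median move of 0.0 kcal/mol, eight of ten from -0.5 kcal/mol to +0.6 kcal/mol: this step lies inside that span. Between B3LYP/def2-SVP and B3LYP-D3(BJ)/def2-SVP the class's median move is small, 0.0 kcal/mol: on a next step of this class computed alike it is the allowance that counts: 0.6 kcal/mol around the barrier at B3LYP/def2-SVP with the median added, as in eight of ten or more of these steps. For this step too the sum came within the allowance: 72.3 kcal/mol, 0.5 kcal/mol from its barrier at B3LYP-D3(BJ)/def2-SVP; with nothing added the two barriers lie 0.5 kcal/mol apart; this step is one of the 175 steps counted.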